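In `CC(=O)OCC/[C:2]([CH2:5]COC(C)=O)=[O+:4]/[O-:8]>>CC(=O)OCC/[C:2](=[CH:5]\COC(C)=O)[O:4][OH:8]`, C2 of the reactant carries three partners: O4, C5 and a two-carbon chain that ends in an acetate ester group. O4 bears the formal positive charge and is joined to O8, the end oxygen, which bears the formal negative charge. C5 is a methylene carbon: it carries H5, one further hydrogen and a methylene group joined to the oxygen of a second acetate ester group.

As drawn, from left to right, this step is a 1,4-shift of a hydrogen from the syn alkyl group of a carbonyl oxide to its end oxygen.

Which atoms does the moving hydrogen link? H5 passes from C5 to O8: the H5-C5 bond breaks and the H5-O8 bond forms. The step has one reactant and one product, and the two are isomers.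

What becomes of the bonds between the heavy atoms? C5-C2 rises to a double bond. C2-O4 drops to a single bond.

What stands at the reacting atoms in the product? O4 and O8 carry no formal charge there, and O4, O8 and H5 make up a hydroperoxide group on C2. On one side of the double bond, C2 holds that group and the two-carbon chain with its ester. On the other side, C5 holds its remaining hydrogen and the methylene group of its own ester arm.

Barriers are heights above the reactant at its lowest located minimum; the geometries are those optimised in the gas phase, and a solvent model enters by single-point energies on them; every barrier here is an electronic energy at B3LYP-D3(BJ)/def2-SVP. In the gas phase this step's barrier is 17.6 kcal/mol; in a conductor-like polarizable continuum model of toluene it is 18.7 kcal/mol; that makes a shift of +1.1 kcal/mol. In the class as counted, 62 steps, a median shift of +1.0 kcal/mol is found, and a span of +0.5 kcal/mol to +1.6 kcal/mol for eight of ten; this step, itself counted, lies within that span. If a further step of this class is in question, the estimate of the barrier in the conductor-like model of toluene is the value in the gas phase plus 1.0 kcal/mol; the margin on that is 0.6 kcal/mol (so far does the span reach from its median); the margin tells how well the one medium's barrier can stand in for the other's, nothing on the continuum model's accuracy; with 0.6 kcal/mol of margin on 1.0 kcal/mol, eight cases of ten share the sign of the shift, while its size runs from +0.5 kcal/mol to +1.6 kcal/mol. This step's barrier by the rule is 17.6 kcal/mol plus 1.0 kcal/mol, which is 18.6 kcal/mol, and the calculation in the conductor-like model of toluene has 18.7 kcal/mol; the gap, 0.1 kcal/mol, lies inside the margin; with nothing added the gap would be 1.1 kcal/mol.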